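`C[c:6]1o[cH:7][c:2](O)[c:4]1O`

One group is swapped and nothing else: C6 carries a methyl group in `C[c:6]1o[cH:7][c:2](O)[c:4]1O` and a hydroxy group in `O[c:2]1[cH:7]o[c:6](O)[c:4]1O`. The ring oxygen, C7 with its hydrogen, and the hydroxy groups on C2 and C4 are common to both molecules. Where does the swapped group stand relative to the reacting atoms? The methyl reaction, with its atoms labelled, runs `C[c:6]1o[cH:7][c:2](O)[c:4]1O>>C[C:6]12O[CH:7]1[C:2](O)=[C:4]2O`. C6-C7 forms across the ring oxygen, C2-C7 and C4-C6 drop to single bonds, and C4-C2 rises to a double bond. The group stands directly on C6, an atom that gains a bond. The product holds a ring of three atoms and a ring of four atoms that share one bond.

Some things have to be settled before anything is said about this swap. What does it do to the barrier? What does it do to the new bond at the transition state? Where does each step end?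

The level is ωB97M-V/def2-TZVP//B3LYP-D3(BJ)/def2-SVP in the gas phase and the energies are given in electronic energy, unless something else is named; a barrier is counted from the minimum at the reactant end of the path. With that convention fixed, the barriers are the thing to ask for. From the methyl member to the hydroxy member the barrier in electronic energy above the minimum at the reactant end of the path at ωB97M-V/def2-TZVP//B3LYP-D3(BJ)/def2-SVP in the gas phase goes down by 14.6 kcal/mol, from 92.2 kcal/mol to 77.6 kcal/mol. How far does that effect hang on the calculation behind it? The methyl member has a 95.0 kcal/mol barrier in electronic energy above the minimum at the reactant end of the path at B3LYP-D3(BJ)/def2-SVP in the gas phase for the methyl member. The hydroxy member comes to an 80.1 kcal/mol barrier in electronic energy above the minimum at the reactant end of the path at B3LYP-D3(BJ)/def2-SVP in the gas phase for the hydroxy member.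

Barriers are energies; the structures at the top of the path are a separate question. Where on the path do the saddle points stand? The transition state is early in both members. Where does each step end, measured from its own reactant? The reaction energy in electronic energy between the minima at the two ends of the path at ωB97M-V/def2-TZVP//B3LYP-D3(BJ)/def2-SVP in the gas phase for the methyl member, 54.7 kcal/mol, is higher than that for the hydroxy member, 53.4 kcal/mol.

That leaves the bond that the swap touches directly. C6-C7 is the one bond that forms, and the changed atom sits at one end of it. How long is it at each transition state? In the calculation, C6-C7 at the transition state of the hydroxy member, 1.91 Å, is shorter than that bond at the transition state of the methyl member, 2.00 Å. Does the barrier go along with that distance in this pair?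

In this pair the lower barrier in electronic energy above the minimum at the reactant end of the path at ωB97M-V/def2-TZVP//B3LYP-D3(BJ)/def2-SVP in the gas phase goes with the shorter C6-C7 distance at the transition state.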